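`CO[c:1]1[cH:3][cH:8]c(=O)o[cH:2]1.C[C:6]#[C:9]C(F)(F)F>>CO[C:1]1=[CH:3][C@H:8]2C(=O)O[C@@H:2]1[C:6](C)=[C:9]2C(F)(F)F`

`O=c1o[cH:2][c:1](C(F)(F)F)[cH:3][cH:8]1.C[C:6]#[C:9]C(F)(F)F>>C[C:6]1=[C:9](C(F)(F)F)[C@@H:8]2C(=O)O[C@H:2]1[C:1](C(F)(F)F)=[CH:3]2`

As drawn, from left to right, either reaction is a Diels-Alder reaction of a 2-pyrone with an alkyne.

One change separates the two structures: the group on C1 of the pyrone is a methoxy group in the methoxy member and a trifluoromethyl group in the trifluoromethyl member. The rest of the drawing is common to both. Each pyrone is a six-membered ring: the carbonyl carbon, then C8, C3, C1, C2 and the ring oxygen, which closes back to the carbonyl carbon. C8 and C3 share one double bond, C1 and C2 the other, which makes C8 to C2 the diene. C8 is bonded to the carbonyl carbon and C2 to the ring oxygen. The partner in both reactions is one alkyne: C6 carries a methyl group, C9 carries a trifluoromethyl group, and C9-C6 is the triple bond.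

Two bonds form, C8-C9 and C2-C6, and no bond breaks. C8-C3 drops to a single bond, C1-C2 drops to a single bond, C3-C1 rises to a double bond, and C9-C6 drops to a double bond. C1 gains no new partner of its own. The changed group stands on an atom next to C2, a diene end that gains a bond.

Each product is a bicyclic lactone with C8 and C2 as bridgeheads, joined by three two-atom bridges: the carbonyl carbon with the ring oxygen, C3 with C1, and C9 with C6. The methoxy member's product has its methoxy group on C1. The trifluoromethyl member's product has trifluoromethyl groups on both C1 and C9.

A gap is called only where it is larger than 1.0 kcal/mol; the two barriers have one kind of zero: the separated molecules; electronic energy and the level B3LYP-D3(BJ)/def2-SVP hold for every barrier here; both media are asked on one set of geometries, optimised in the gas phase. For the methoxy member the barrier in the gas phase is 15.7 kcal/mol, for the trifluoromethyl member it is 16.7 kcal/mol, a gap of 1.0 kcal/mol: too close to call. The methoxy member comes to a barrier of 16.0 kcal/mol in a conductor-like polarizable continuum model of acetonitrile, the trifluoromethyl member to one of 17.5 kcal/mol: the methoxy member has the lower one, by 1.5 kcal/mol. With the change of medium the methoxy member's barrier moves by +0.3 kcal/mol and the trifluoromethyl member's by +0.8 kcal/mol; taken as the trifluoromethyl member's barrier less the methoxy member's, the gap is +1.0 kcal/mol in the gas phase and +1.5 kcal/mol in the conductor-like model of acetonitrile, a move of 0.5 kcal/mol. Across 533 counted pairs of 315 reactions in this class, a gap moves by 0.5 kcal/mol in the median where a barrier moves by 1.2 kcal/mol (sizes alone), and by 0.9 kcal/mol or less in eight pairs of ten; of the 344 pairs whose gap is called in the gas phase, the order is kept in the conductor-like model of acetonitrile by 308, turned round by none and too close to call for 36; this pair is among those counted. If a further pair of this class is in question, the gap in the gas phase stands for the gap in the conductor-like model of acetonitrile, give or take 0.9 kcal/mol in eight cases of ten; the barriers themselves move at least twice as far: 1.2 kcal/mol in the median against 0.5 kcal/mol; none of these numbers says how accurate the continuum model is. This pair's own move of the gap, 0.5 kcal/mol, lies within the 0.9 kcal/mol of eight in ten; the order of the two is too close to call in the gas phase and called in the conductor-like model of acetonitrile, with the methoxy member the lower.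

How often such an estimate holds was counted on some computed cases of the class; for further cases it may hold less often.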